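`[CoH:5]<-1(<-[C-:4]#[O+])(<-[P:1](C)(C)c2ccccc2)(<-[C-]#[O+])<-[CH:2](Cn2c(cs/c2=N\N=C\c2ccco2)C)=[CH2:6]1`

Next to the metal Co5 sit the hydride H5 and the side-on alkene of C2 and C6, and C2 carries a methylene group leading to a methyl-bearing thiazoline ring, whose hydrazone side chain ends in a furan. The step is drawn here: `[CoH:5]<-1(<-[C-:4]#[O+])(<-[P:1](C)(C)c2ccccc2)(<-[C-]#[O+])<-[CH:2](Cn2c(cs/c2=N\N=C\c2ccco2)C)=[CH2:6]1>>[Co:5](<-[P:1](c1ccccc1)(C)C)(<-[C-]#[O+])([C@@H:2](Cn1/c(=N/N=C/c2ccco2)scc1C)[CH3:6])<-[C-:4]#[O+]`

Which other groups complete the metal's surroundings? In the starting complex Co5 carries dimethylphenylphosphine and two carbon monoxide ligands. An arrow in the drawing marks a ligand atom that lends electrons to the metal, and neighbouring carbons with arrows are held side-on as one unit. What kind of step is this? As drawn, the step is an insertion of an alkene into a cobalt-hydrogen bond that gives the branched alkyl. Which bonds take part? C6-H5 forms, and Co5-H5 and Co5-C6 pass into an agostic contact. The origin of both energies and geometries is the neural network potential OrbMol v2; OrbMol v2 imitates ωB97M-V/def2-TZVPD, and a small network taught at this level on similar steps corrected geometries and energies alike. Where does the phosphine stand? At the start P1 stands beside H5 on Co5, and at the end it still stands beside H5. What does the product drawing omit? Though it is not drawn, at the end H5 and C6 are still held by Co5, an agostic contact.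

The forecaster was given the structures, the type of step, the method and a remark on the start, but no number. The forecaster reasoned that the alkene, out of line with the bond from metal to hydride, had to turn about its bond to the metal first, and it counted the cost of that turn inside the barrier, which starts from the unaligned minimum. It reasoned that the hydride then slid onto the terminal carbon C6 while C2 stayed on the metal as the branched alkyl carbon. It judged that late first-row hydrides move easily, because the spherical orbital of hydrogen can overlap with metal and carbon at once. It reasoned that the carbonyl groups withdraw electron density and weaken back-donation to the alkene, making insertion easier, while the phosphine, a stronger donor, stiffens the system slightly. It expected some crowding from the phosphine and from C2, especially as the heterocyclic arm swung during the turn. It judged the unsaturated alkyl product unlikely to lie far downhill, though a developing agostic contact from the new C6-H5 bond was expected to help the saddle point. It therefore expected a modest barrier and a tight saddle point with the hydrogen still mainly on the metal, the bond to the metal only a little stretched and the bond to C6 still long.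

What did the calculation find for the energy? The measure is gas-phase electronic energy, from the starting minimum. The step passes through a saddle point 12.0 kcal/mol above the start. The barrier rests on a single starting conformer. For the barrier the guess, 12.0 kcal/mol, equals what was computed. End minus start is 0.0 kcal/mol, too little to call one the lower. The electronic energies contain no zero-point energy, while a hydrogen moves in this step. The complex was computed as a singlet at all three points.

Does the alkene turn, as the forecaster reasoned? The alkene starts turned across the bond from Co5 to H5 and has not fully lined up at the saddle point. How far does the hydrogen travel towards carbon? C6-H5 runs from 1.64 Å in the transition structure to 1.16 Å in the product form. For C6-H5 at the saddle the guess came to 1.68 Å, 0.04 Å too long. What does its bond to the metal do? Co5-H5 passes from 1.47 Å through 1.49 Å at the transition state to 1.77 Å. The guess for Co5-H5 at the saddle, 1.53 Å, came out 0.04 Å too long. How does the metal keep its hold on the two alkene carbons? In the reactant form Co5-C6 is 2.05 Å, at the transition state 2.07 Å, in the product form 2.22 Å. At the saddle point Co5-C2 is 2.03 Å, in the product form 1.95 Å. What becomes of the alkene bond itself? In the reactant form C2-C6 is 1.40 Å, at the transition state 1.42 Å, in the product form 1.50 Å. Which angles frame the moving hydrogen? The angle C2-Co5-H5 is 84° at the saddle point, and the angle Co5-H5-C6 is 83° in the transition state. How does the carbonyl group at C4 respond? Co5-C4 is 1.80 Å in the reactant form, 1.78 Å in the transition structure and 1.76 Å in the product form. One arrangement of the ligands was computed. No other reactive group of the molecule was tested. The earlier and later steps of the cycle were not calculated. Which carbon ends on cobalt was set by the drawing and not found by the calculation.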